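On the left of `COC[NH2+:7][BH3-:9].CC(C)(Br)[CH:5]=[O:2]>>COC[NH:7][BH2:9].CC(C)(Br)[CH2:5][OH:2]`, N7 carries a methoxymethyl group, H7 and one more hydrogen, and it is bonded to B9, which carries H9 and two more hydrogens. C5 is an aldehyde carbon, double-bonded to O2, and the carbon next to it carries a bromine and two methyl groups.

What changes between the two sides? Two bonds form, H7-O2 and H9-C5, and two break, H7-N7 and B9-H9. C5-O2 drops to a single bond.

What kind of step is this?

The step drawn here, read from left to right, is a transfer of two hydrogens from an amine borane to a carbonyl group.

How high should the barrier be? The forecaster reasoned that H9 would move as a hydride to C5 and that H7 would move as a proton to O2. It reasoned that no charged intermediate would have to form. It thought that the bromine would make C5 more electrophilic and lower the barrier. It expected the effects of the methoxymethyl group on the boron hydride and on the acidity at nitrogen to cancel roughly.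

And how much energy should the step release? The forecaster reasoned that the new carbon-hydrogen and oxygen-hydrogen bonds would replace a boron-hydrogen and a nitrogen-hydrogen bond. It expected the boron-nitrogen link to gain double-bond character. The bromine should make the step slightly more favourable, and the tertiary carbon next to C5 should make it slightly less so.

How high is the saddle point? Unless something else is named, an energy here is an electronic energy at ωB97M-V/def2-TZVP on geometries from B3LYP-D3(BJ)/def2-SVP in the gas phase and a barrier is counted from the separated molecules. The calculation places it at a barrier of 4.3 kcal/mol above the separated molecules, in electronic energy at ωB97M-V/def2-TZVP//B3LYP-D3(BJ)/def2-SVP in the gas phase.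

The blind forecast of 19.0 kcal/mol for the barrier in electronic energy above the separated molecules at ωB97M-V/def2-TZVP//B3LYP-D3(BJ)/def2-SVP in the gas phase came out 14.7 kcal/mol too high.

What do the other kinds of energy give? Zero-point energy enters with a barrier of 3.9 kcal/mol above the separated molecules, in electronic energy with zero-point energy at ωB97M-V/def2-TZVP//B3LYP-D3(BJ)/def2-SVP in the gas phase. Enthalpy comes next, with a barrier of 3.1 kcal/mol above the separated molecules, in enthalpy at ωB97M-V/def2-TZVP//B3LYP-D3(BJ)/def2-SVP in the gas phase.

The free energy of activation is the free energy of the saddle point minus that of the starting point, at a stated temperature and standard state. The harmonic treatment gives a barrier of 17.1 kcal/mol above the separated molecules, in free energy (harmonic, 1 atm) at ωB97M-V/def2-TZVP//B3LYP-D3(BJ)/def2-SVP in the gas phase. With the low modes treated after Grimme, the count comes to a barrier of 18.0 kcal/mol above the separated molecules, in free energy (low modes after Grimme, 1 atm) at ωB97M-V/def2-TZVP//B3LYP-D3(BJ)/def2-SVP in the gas phase. A change of standard state gives a barrier of 15.2 kcal/mol above the separated molecules, in free energy (harmonic, 1 M) at ωB97M-V/def2-TZVP//B3LYP-D3(BJ)/def2-SVP in the gas phase. That standard state, with the low modes after Grimme, gives a barrier of 16.1 kcal/mol above the separated molecules, in free energy (low modes after Grimme, 1 M) at ωB97M-V/def2-TZVP//B3LYP-D3(BJ)/def2-SVP in the gas phase.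

From where is the barrier counted? The two partners can also meet in a complex, and that complex offers a second starting point. Counted from the complex of the two partners the barrier in electronic energy at B3LYP-D3(BJ)/def2-SVP in the gas phase is 7.4 kcal/mol higher than counted from the separated molecules. Keep basis-set superposition in mind: with a double-zeta basis, partners that sit close use each other's basis functions, so the complex and the saddle point both come out a few kcal/mol too low relative to the separated molecules.

Now the heights above the complex itself. The calculation finds a barrier of 9.4 kcal/mol above the complex of the two partners, in electronic energy at ωB97M-V/def2-TZVP//B3LYP-D3(BJ)/def2-SVP in the gas phase. The free energy with low modes after Grimme stands at a barrier of 9.7 kcal/mol above the complex of the two partners, in free energy (low modes after Grimme, 1 atm) at ωB97M-V/def2-TZVP//B3LYP-D3(BJ)/def2-SVP in the gas phase.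

Where does the step lead? The path ends with a -24.8 kcal/mol reaction energy between the minima at the two ends of the path, in electronic energy at ωB97M-V/def2-TZVP//B3LYP-D3(BJ)/def2-SVP in the gas phase. The geometry level shows a -24.2 kcal/mol reaction energy between the minima at the two ends of the path, in electronic energy at B3LYP-D3(BJ)/def2-SVP in the gas phase. The two sides show a -26.1 kcal/mol reaction energy between the separate, relaxed molecules of the two sides, in electronic energy at ωB97M-V/def2-TZVP//B3LYP-D3(BJ)/def2-SVP in the gas phase.

The blind forecast of -19.0 kcal/mol for the reaction energy in electronic energy between the separate, relaxed molecules of the two sides at ωB97M-V/def2-TZVP//B3LYP-D3(BJ)/def2-SVP in the gas phase came out 7.1 kcal/mol too high.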